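In `[CH:1]#[CH:6].Fc1ccccc1[S:4][OH:3]>>Fc1ccccc1[S@:4]([CH:6]=[CH2:1])=[O:3]`, the two carbons of acetylene, C1 and C6, each bear one hydrogen and are joined by a triple bond; no further group sits on either carbon. In the second molecule, S4 bears a benzene ring and O3, and O3 bears H3. That ring carries a fluorine on the carbon next to the one bonded to S4. As drawn, from left to right, this step is a syn addition of a sulfenic acid to an alkyne over five centres, giving the vinyl sulfoxide. Two bonds form and one breaks. The O3-H3 bond breaks, and H3 passes from the oxygen to one end of the alkyne, where C1-H3 forms. At the other end of the alkyne, C6-S4 forms and joins the sulfur to the carbon that receives no hydrogen. New in the product is the vinyl group on sulfur: C1-C6 is now a double bond, C1 bears two hydrogens, and C6 bears one hydrogen and S4. O3 bears no hydrogen there, and its bond to sulfur is drawn double. S4 bears the fluorinated ring, O3 and C6, and it is drawn as a stereocentre. Harmonic frequencies, geometries and energies all come from B3LYP-D3(BJ)/def2-SVP; ideal gases, 1 atm each, 298.15 K; both barriers are heights above the separated molecules; throughout this class two molecules meet at the saddle point. The Gibbs free energy of activation is the electronic barrier plus the changes in zero-point energy and thermal enthalpy, plus the entropy term, which is minus the temperature times the change in entropy. A correction of +8.6 kcal/mol leads from this step's barrier of 7.7 kcal/mol in electronic energy to 16.3 kcal/mol in free energy. The entropy term alone comes to +11.0 kcal/mol: at the saddle point two molecules move as one unit, and free motion has turned into vibration. Among 338 steps of this class the correction runs from +9.4 kcal/mol to +12.2 kcal/mol in four cases of five, with +10.7 kcal/mol as its median; the step told here lies under that range. A margin of 1.5 kcal/mol around the electronic barrier plus 10.7 kcal/mol took in at least four in five of these steps: keep it for a further step. Checked on this step itself: 18.4 kcal/mol from the rule, 16.3 kcal/mol from the calculation, a distance of 2.1 kcal/mol, outside the margin.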